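`C/[C:8](=[N:4]\C1CC1)[N-:3][N+:7]#[C:5]c1cccc(F)c1`

One bond to make, C5-N4, and none to break outright in `C/[C:8](=[N:4]\C1CC1)[N-:3][N+:7]#[C:5]c1cccc(F)c1>>C[c:8]1[n:4](C2CC2)[c:5](-c2cccc(F)c2)[n:7][n:3]1`. As drawn, from left to right, this step is a ring closure of an N-imidoyl nitrile imine to a 4H-1,2,4-triazole.

Notes on the reactant, read along its open chain: C5, N7, N3, C8, N4, five atoms in a row. C5 is the nitrile carbon, triple-bonded to N7, and it carries the fluorophenyl group, with the fluorine meta to C5. N7 has the formal plus charge. N3, its neighbour, has the formal minus charge and is bonded to N7 and C8 alone. C8 carries the methyl group and is double-bonded to N4. N4 bears the cyclopropyl group and, in the drawing, a lone pair.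

The chain ends are C5 and N4, and those are the atoms to join. C5-N4 forms and closes a five-membered ring. N3-C8 rises to a double bond. C8-N4 drops to a single bond. C5-N7, a triple bond in the reactant, is a double bond in the Kekulé drawing of the product. Both formal charges are gone from the product. N4 now holds three bonds to carbon: to C5, to C8 and to the cyclopropyl group. C5 now bears N4 as its new neighbour, beside N7 and the fluorophenyl group. N3 now bears its double bond to C8.

The two barriers are taken from the reactant at its lowest located minimum; one level serves throughout, B3LYP-D3(BJ)/def2-SVP, for geometries and harmonic frequencies too; free energies are for an ideal gas at 1 atm, 298.15 K; in this class one molecule passes through the saddle point. A free energy of activation holds more than the electronic barrier: the changes in zero-point energy and thermal enthalpy, and the entropy change times minus the temperature. This step has an electronic barrier of 4.9 kcal/mol; in free energy it stands at 5.8 kcal/mol: a correction of +0.9 kcal/mol. By itself the entropy term is +1.8 kcal/mol: on one molecule's way to the saddle point, translation and nearly all rotation stay as they were. Among 65 steps of this class the correction runs from 0.0 kcal/mol to +1.2 kcal/mol in four cases of five, with +0.6 kcal/mol as its median; the step told here lies inside that range. For a further step of the class: its electronic barrier plus 0.6 kcal/mol, margin 0.6 kcal/mol: enough in at least four of five counted steps. This step's own sum, 5.5 kcal/mol, misses the computed 5.8 kcal/mol by 0.3 kcal/mol: inside the margin.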